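In `C[C:6]1=[C:8](C2CCCC2)[CH2:3][CH:5]=[CH:11][CH2:1]1>>C[c:6]1[c:8](C2CCCC2)[cH:3][cH:5][cH:11][cH:1]1.[H][H]`, H3-H1 forms. H3-C3 breaks, and C1-H1 breaks. The reactant `C[C:6]1=[C:8](C2CCCC2)[CH2:3][CH:5]=[CH:11][CH2:1]1` is a six-membered ring of carbon atoms that holds two drawn double bonds and carries a methyl group and a cyclopentyl group. The products are the arene `C[c:6]1[cH:1][cH:11][cH:5][cH:3][c:8]1C1CCCC1` and dihydrogen, `[H][H]`. As drawn, from left to right, this step is a loss of dihydrogen from a cyclohexa-1,4-diene to an arene. Read round the ring as drawn, the atoms run C6, C8, C3, C5, C11 and C1, and C1 is bonded back to C6. C8-C6 is one double bond and C11-C5 the other. C6 bears the methyl group and C8 the cyclopentyl group, so the two groups stand on neighbouring ring atoms, while C11 and C5 each bear one hydrogen atom. The reacting carbons are C3 and C1, the two methylene carbons of the ring; each holds two hydrogen atoms and no other substituent. C3 lies between C8 and C5, C1 between C6 and C11, and two ring atoms separate C3 from C1 along either way round the ring. The cyclopentyl group stands next to C3 and the methyl group next to C1; C5 and C11 are the other neighbours, and they bear hydrogen. H3 stands on C3 and H1 on C1, so the new bond joins two hydrogen atoms that start on separate ring carbons. Each of C3 and C1 keeps its second hydrogen atom and ends as a ring carbon of the arene with one hydrogen on it. No bond between carbon atoms is made or broken as drawn: the ring keeps its six atoms in the same sequence, and the methyl group stays on C6 and the cyclopentyl group on C8. What changes in the carbon frame is the kind of bond. C3-C8, C3-C5, C6-C1 and C1-C11, drawn single in the reactant, gain double-bond character. C8-C6 and C11-C5, drawn double in the reactant, become ring bonds of the arene. In `C[c:6]1[cH:1][cH:11][cH:5][cH:3][c:8]1C1CCCC1` the methyl and cyclopentyl groups stand on neighbouring ring carbons, and the four other ring carbons, C3, C5, C11 and C1, bear one hydrogen each. Counted from the minimum at the reactant end of the path, the energies are electronic, at B3LYP-D3(BJ)/def2-SVP in the gas phase; how far a bond has come is measured by the share made of its change in Wiberg bond order from end to end of the path. 45.0 kcal/mol up to the saddle point, -3.4 kcal/mol from end to end of the path. The saddle point has H3-H1 at 1.03 Å (bond order 0.43), H3-C3 at 1.51 Å (bond order 0.46) and C1-H1 at 1.51 Å (bond order 0.46). On the mean the three forming and breaking bonds have come 48% of their way at the saddle point; the 113 steps of its class computed alike show a median of 48%, eight of ten between 46% and 48%: this step lies at the upper edge of that span, within a point of its end. Halved at the median of their reaction energies, -2.4 kcal/mol, these steps show a median of 47% at the saddle points of the more downhill half and of 48% in the other half: within a point of each other: in this class the two halves do not part; this step is of the more downhill half. Its class beside two others computed alike, in the order of their median reaction energies; each gives that median and the median of how far the bonds have come at the saddle points: a reduction of a carbonyl group by a borane (hydride from boron to carbon), 156 steps: -41.2 kcal/mol, 31%; a 1,3-dipolar cycloaddition of a sulfine (a thiocarbonyl oxide) to an alkene, 511 steps: -32.1 kcal/mol, 37%; this step's class, 113 steps: -2.4 kcal/mol, 48%. In this step's class the bonds have come within 2 points of the class's median in eight of ten or more of the steps: so much to allow for on a next step of the class. At the more reliable ωB97M-V/def2-TZVP the median reaction energy for the 1,3-dipolar cycloaddition of a sulfine to an alkene would be about -28 kcal/mol in place of -32.1 kcal/mol.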